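Let us begin with what the forecaster could see: the drawn structures, the two bonds that change, and the question put to it. What it could not see is any number from the calculation. Here is the step on the board: `O=C(c1ccc(F)cc1)CC[N:9]1CCC(c2ccc(F)cc2)CC1.[CH3:4][Br:5]>>O=C(CC[N@+:9]1([CH3:4])CC[C@H](c2ccc(F)cc2)CC1)c1ccc(F)cc1.[Br-:5]`. The drawing shows a substitution of halide by a tertiary amine. On the left we have two neutral molecules, the substrate and the bromomethane. On the right we have a positively charged N9, now bearing the methyl group, and a bromide ion. N9-C4 forms and C4-Br5 breaks.

Before any number goes up, we retell the forecast. The forecaster reasoned that two neutral partners becoming an ion pair would give strong charge separation at the saddle point. It expected the carbon-bromine bond to be stretched clearly beyond its normal length. The forecaster expected the forming nitrogen-carbon bond to remain clearly longer than a normal ammonium bond, with the tertiary amine attacking and bromide a good leaving group.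

Then comes the height. The forecaster reasoned that a strongly basic trialkyl nitrogen should lower the barrier. The forecaster thought the ring would hold the nitrogen's substituents back, which should help as well. It reasoned that the large framework with its two aryl rings could stabilise the growing positive charge. The forecaster judged that the ketone two carbons away would slightly reduce the nucleophilicity of the nitrogen. It assumed that the correction for free energy would be small and slightly positive.

We leave those lines on the board and turn to the calculation. Behind both geometries and energies stands OrbMol v2, which is a neural network potential. We fix the setting for what comes: barriers start from the partners' complex, as gas-phase free energy (1 atm, 298 K, low modes treated after Grimme), if nothing else is said.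

Take the bond to bromine. The reactant has a C4-Br5 distance of 1.94 Å at the reactant end. The saddle point has C4-Br5 measuring 2.46 Å at the saddle. The forecast of 2.46 Å for C4-Br5 is exactly the calculated value.

Now we look across to the nitrogen. The saddle point shows N9-C4 of length 1.94 Å at the saddle. The forecast of 2.11 Å for N9-C4 is 0.17 Å longer than the calculated value. In the product we read an N9-C4 distance of 1.49 Å at the end of the path.

Two further numbers describe that same picture of the saddle point. GFN2-xTB yielded charges and Wiberg bond orders. On the board we write an N9-C4 bond order of 0.38 at the saddle point beside a C4-Br5 bond order of 0.57.

What remains is the energy. The calculation assigns this step a barrier of 27.6 kcal/mol. The blind forecast of 18.0 kcal/mol for the barrier lies 9.6 kcal/mol under the calculated value. The path began from one initial conformer. The potential imitates ωB97M-V with def2-TZVPD.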